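`COC(C[C@@:8]1([F:7])[N:5]=[N:3]1)OC`

Two bonds have to break, C8-N5 and C8-N3, and none has to form, in the reaction `COC(C[C@@:8]1([F:7])[N:5]=[N:3]1)OC>>COC(C[C:8][F:7])OC.[N:5]#[N:3]`. The step drawn here, read from left to right, is a loss of dinitrogen from a diazirine to a carbene. Both breaking bonds start from C8 and end at the two nitrogens of a three-membered ring made up of C8, N5 and N3. N5-N3 is a double bond in that ring and rises to a triple bond in the departing dinitrogen. On the left C8 carries four bonds: to N5, to N3, to F7 and to a methylene carbon, whose neighbour holds two methoxy groups. On the right C8 has two neighbours, F7 and that methylene carbon, and the chain with its two methoxy groups is drawn unchanged. N5 and N3 leave as one molecule.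

Between the two sides lies a saddle point. It and the minima on both sides were optimised at B3LYP-D3(BJ)/def2-SVP in the gas phase, and every other level named below is a single point on those geometries. The level here is B3LYP-D3(BJ)/def2-SVP in the gas phase and the kind of energy electronic energy, save where another is named; a barrier is measured from the reactant at its lowest located minimum. How high is the barrier at the geometry's own level? What does M06-2X/6-31G(d) give for this saddle point, and what does M06-2X/def2-TZVP give? How far does each of these two single points stand from the geometry's own level?

For the loss of N5 and N3 from C8, the calculation gives a barrier of 36.9 kcal/mol at B3LYP-D3(BJ)/def2-SVP in the gas phase, in electronic energy, above the reactant at its lowest located minimum. The first single point brings a barrier of 41.7 kcal/mol at M06-2X/6-31G(d)//B3LYP-D3(BJ)/def2-SVP in the gas phase, in electronic energy, above the reactant at its lowest located minimum. The second single point brings a barrier of 40.0 kcal/mol at M06-2X/def2-TZVP//B3LYP-D3(BJ)/def2-SVP in the gas phase, in electronic energy, above the reactant at its lowest located minimum.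

The two ends of the path have energies of their own, and the reaction energy sets the reactant against the two products. In the same order of levels, the step starts with a reaction energy of 14.9 kcal/mol at B3LYP-D3(BJ)/def2-SVP in the gas phase, in electronic energy, between the separate, relaxed molecules of the two sides. Next comes a reaction energy of 16.9 kcal/mol at M06-2X/6-31G(d)//B3LYP-D3(BJ)/def2-SVP in the gas phase, in electronic energy, between the separate, relaxed molecules of the two sides. The last entry is a reaction energy of 11.2 kcal/mol at M06-2X/def2-TZVP//B3LYP-D3(BJ)/def2-SVP in the gas phase, in electronic energy, between the separate, relaxed molecules of the two sides.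

The shifts of the barrier remain, again in the same order. For the first single point, from B3LYP-D3(BJ)/def2-SVP to M06-2X/6-31G(d)//B3LYP-D3(BJ)/def2-SVP the barrier, counted from the reactant at its lowest located minimum, rises by 4.8 kcal/mol; both barriers are in electronic energy in the gas phase. For the second, from B3LYP-D3(BJ)/def2-SVP to M06-2X/def2-TZVP//B3LYP-D3(BJ)/def2-SVP the barrier, counted from the reactant at its lowest located minimum, rises by 3.1 kcal/mol; both barriers are in electronic energy in the gas phase.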